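Which bonds have to be made and broken in `COC(=O)[C:5]1=[CH:3][C@H:1]2C[C@@H](C3CC3)[C@@H:2]1[O:7][C:9]2=O>>COC(=O)[C:5]1=[CH:2][C@H](C2CC2)C[CH:1]=[CH:3]1.O=[C:9]=[O:7]`?

Two bonds have to break, C1-C9 and C2-O7. As drawn, from left to right, this step is a retro-Diels-Alder loss of carbon dioxide from the bicyclic adduct of a 2-pyrone and an alkene.

Take the left side slowly, from its two bridgeheads. These are C1 and C2, each carrying one hydrogen, and three bridges of two atoms link them. In the first bridge, C3 stands on C1 and C5 stands on C2, with a double bond between C3 and C5; C3 carries a hydrogen, and C5 carries the methyl ester group. In the second bridge, a methylene group stands on C1, and a ring carbon bearing a hydrogen and a cyclopropyl group stands on C2. The third bridge is the lactone: O7 stands on C2, and the carbonyl carbon C9 stands on C1.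

Now cut the two bonds named at the start. O7 leaves C2, and C9 leaves C1. The lactone bridge becomes `O=[C:9]=[O:7]`, in which O7-C9 rises to a double bond. The other product, `COC(=O)C1=C[C@H](C2CC2)CC=C1`, is a six-membered carbon ring with two double bonds.

You also asked what is made. No new bond joins atoms that were apart on the left side; the changes lie between neighbours. C1-C3 rises to a double bond, and C5-C2 rises to a double bond. C3-C5 drops to a single bond, and it now links the two ring double bonds.

Reaction energies are differences between the separate, relaxed molecules of the two sides; both levels are run on one set of geometries, from B3LYP-D3(BJ)/def2-SVP; all energies are electronic energies in the gas phase.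

The reaction energy of this step is -1.7 kcal/mol at B3LYP-D3(BJ)/def2-SVP, -0.6 kcal/mol at ωB97M-V/def2-TZVP; that is a shift of +1.1 kcal/mol.

Among the 384 steps counted for this class, the median shift is +1.5 kcal/mol and eight of ten fall between +0.7 kcal/mol and +2.7 kcal/mol; this step, one of those counted, lies inside that span.

As to a further step of the class, the class's rule gives its reaction energy at ωB97M-V/def2-TZVP as the one at B3LYP-D3(BJ)/def2-SVP plus 1.5 kcal/mol, give or take 1.2 kcal/mol, that span's farthest reach from its median; it is the shift's spread that the margin measures: how near either level comes to the true value is another matter.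

Worked on this step, -1.7 kcal/mol plus 1.5 kcal/mol makes -0.2 kcal/mol, where ωB97M-V/def2-TZVP gives -0.6 kcal/mol, a gap of 0.4 kcal/mol, inside the margin.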